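Which bonds change in this step, and what can I say about its barrier? Let us take the drawing as it stands, beginning with what sits on the reacting atoms: `Fc1cc(F)cc(C[S@@H+:9][SiH2-:2])c1>>Fc1cc(F)cc(C[S:9][SiH3:2])c1`. The step drawn here, read from left to right, is a shift of a hydrogen from sulfur to silicon in the Lewis adduct of a silylene with a single thiol molecule, the second half of the insertion into the S-H bond, computed in the gas phase.

In the reactant, S9 carries a formal positive charge and three single bonds: one to H9, one to Si2 and one to a methylene carbon. That methylene carbon links S9 to a six-membered benzene ring, which bears two fluorine atoms, each meta to the ring carbon holding the methylene group. Si2 carries the formal negative charge, and its other neighbours are two hydrogens. H9 is the only hydrogen on S9. Now the change itself: S9-H9 breaks and Si2-H9 forms, and H9 passes from S9 to Si2. In the product neither atom has a formal charge: S9 has two single bonds, to the methylene carbon and to Si2, and Si2 bears three hydrogens, the former H9 among them.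

A solvent model enters by single points alone, on the geometries optimised in the gas phase; the level is B3LYP-D3(BJ)/def2-SVP throughout, and the kind of energy is electronic; as its zero a barrier has the reactant at its lowest located minimum. From the gas phase to a conductor-like polarizable continuum model of acetonitrile this step's barrier goes from 15.5 kcal/mol to 20.2 kcal/mol, and the shift is +4.7 kcal/mol. With 141 steps of this class counted, the shift of the barrier has +3.7 kcal/mol as its median and +2.8 kcal/mol to +4.6 kcal/mol as the span of eight in ten; this step belongs to those counted and lies above that span. Turning to a further step of this class, the barrier in the conductor-like model of acetonitrile is estimated as the one in the gas phase plus 3.7 kcal/mol, the margin being 0.9 kcal/mol, the farthest that the span runs from its median; no error of a continuum model is in that margin, only the spread of the shift. This step's barrier by the rule is 15.5 kcal/mol plus 3.7 kcal/mol, which is 19.2 kcal/mol; the barrier computed in the conductor-like model of acetonitrile is 20.2 kcal/mol, and that leaves 1.0 kcal/mol, outside the margin; had nothing been added, 4.7 kcal/mol would lie between the two.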